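`COc1cccc[c:9]1-[c:3]1[n:8][o:4][c:1](=O)[o:7]1>>COc1cccc[c:9]1[N:8]=[C:3]=[O:7].O=[C:1]=[O:4]`

`COc1cc[c:9](-[c:3]2[n:8][o:4][c:1](=O)[o:7]2)cc1>>COc1cc[c:9]([N:8]=[C:3]=[O:7])cc1.O=[C:1]=[O:4]`

Taken from left to right as drawn, the one reaction is a loss of carbon dioxide from a dioxazolone to an isocyanate (the Lossen type) and so is the other.

The 2-methoxyphenyl member and the 4-methoxyphenyl member share one core: on the left-hand side, each has a five-membered dioxazolone ring joined to a benzene ring. In ring order, the dioxazolone atoms are C3, N8, O4, C1 and O7. C1 also carries a carbonyl oxygen, and C9 is the benzene carbon bonded to C3. The right-hand side of each reaction has two molecules. One is the isocyanate, in which C9 carries the chain N8, C3, O7. The other is carbon dioxide, made up of C1, O4 and the carbonyl oxygen of the ring.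

C9-N8 forms. C9-C3, N8-O4 and C1-O7 break. C3-O7 rises to a double bond, and O4-C1 rises to a double bond as well.

The one group that differs between the two reactions is the methoxy group on the benzene ring. In the 2-methoxyphenyl member, it sits on the ring carbon next to C9, on the left-hand and the right-hand side alike. In the 4-methoxyphenyl member, it sits on the ring carbon opposite C9, again on both sides, with no atom whose bonds change beside it.

A reaction energy is, for both members, the difference between the separate, relaxed molecules of the two sides, left-hand side subtracted from right-hand side; lower means more negative or less positive, and a lower member is named only where the two differ by more than 1.0 kcal/mol; the structures of reactants and products were optimised once, at B3LYP-D3(BJ)/def2-SVP, and both levels use them; the four reaction energies are electronic energies, computed for the gas phase.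

Taken at B3LYP-D3(BJ)/def2-SVP, the reaction energy is -44.1 kcal/mol in the 2-methoxyphenyl member's case and -38.9 kcal/mol in the 4-methoxyphenyl member's; the difference comes to 5.2 kcal/mol, and the lower value belongs to the 2-methoxyphenyl member.

At B3LYP-D3(BJ)/def2-TZVP the reaction energy of the 2-methoxyphenyl member is -47.8 kcal/mol and that of the 4-methoxyphenyl member -42.7 kcal/mol, so that the 2-methoxyphenyl member lies 5.1 kcal/mol lower.

The 4-methoxyphenyl member's reaction energy less the 2-methoxyphenyl member's equals the energy of an exchange on paper, in which the 4-methoxyphenyl member's reaction runs forwards and the 2-methoxyphenyl member's backwards.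

The shifts from B3LYP-D3(BJ)/def2-SVP to B3LYP-D3(BJ)/def2-TZVP are -3.7 kcal/mol (the 2-methoxyphenyl member) and -3.8 kcal/mol (the 4-methoxyphenyl member); the difference reads +5.2 kcal/mol at B3LYP-D3(BJ)/def2-SVP and +5.1 kcal/mol at B3LYP-D3(BJ)/def2-TZVP and so changes by 0.1 kcal/mol.

From 190 reactions of this class 269 pairs were formed and counted: 0.1 kcal/mol is the median size of a difference's change, 3.8 kcal/mol that of a reaction energy's shift; in eight pairs out of ten the change is 0.3 kcal/mol or less; for the 104 pairs that can be ranked at B3LYP-D3(BJ)/def2-SVP, the ranking at B3LYP-D3(BJ)/def2-TZVP is the same in 101, reversed in none and too close to call in 3; this pair is part of that count.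

If a further pair from the class is to be judged, the difference at B3LYP-D3(BJ)/def2-TZVP can be put equal to the one at B3LYP-D3(BJ)/def2-SVP, a rule that is off by 0.3 kcal/mol or less eight times out of ten; the lower member stays the lower in 101 of 104 pairs that can be ranked; one reaction energy alone shifts by 3.8 kcal/mol in the median, at least double the 0.1 kcal/mol of a difference; whether either level is right in itself, these counts do not say.

In this pair the difference changes by 0.1 kcal/mol, within the rule's 0.3 kcal/mol; the ranking is the same both times: the 2-methoxyphenyl member lies lower at B3LYP-D3(BJ)/def2-SVP and at B3LYP-D3(BJ)/def2-TZVP.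

How often such an estimate holds was counted on some computed cases of the class; for further cases it may hold less often.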